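`C[C@H:8](C(F)(F)F)[CH2:3][O:9][CH:2]=[O:6]`

Six atoms make up the ring in which the bonds change at the transition state: C8, H8, O6, C2, O9 and C3, with C3 joined back to C8. The step as drawn: `C[C@H:8](C(F)(F)F)[CH2:3][O:9][CH:2]=[O:6]>>C[C:8](C(F)(F)F)=[CH2:3].[O:9]=[CH:2][OH:6]`. The step drawn here, read from left to right, is an ester pyrolysis (syn elimination of an acid from a carboxylic or carbonic ester).

Left side: one molecule, `C[C@@H:8]([CH2:3][O:9][CH:2]=[O:6])C(F)(F)F`, a formate ester. O9 links the formyl carbon C2 to the methylene carbon C3, and O6 is the carbonyl oxygen on C2. H8 is the hydrogen on C8, the carbon bonded to C3. C8 is a stereocentre in the ester, bearing a methyl group and the trifluoromethyl group beside H8.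

Right side: two molecules. `[CH2:3]=[C:8](C)C(F)(F)F` is an alkene with C3 as its methylene end, and the stereocentre at C8 is gone. `[O:9]=[CH:2][OH:6]` is formic acid, with O9 as its carbonyl oxygen and O6 as its hydroxyl oxygen.

New on the product side is H8-O6, the one bond that forms. Gone are H8-C8 and C3-O9, the two bonds that break. In the alkene, C8-C3 rises to a double bond. In the acid, O9-C2 rises to a double bond and C2-O6 drops to a single bond.

Geometries, harmonic frequencies and energies are all computed at B3LYP-D3(BJ)/def2-SVP in the gas phase; both reaction energies are differences between the separate, relaxed molecules of the two sides, product side less reactant side; throughout this class one molecule becomes two; each species counts as an ideal gas at 1 atm, 298.15 K. In electronic energy the reaction energy is 19.9 kcal/mol, in free energy 4.6 kcal/mol: this step's correction comes to -15.3 kcal/mol. -12.5 kcal/mol is the entropy term by itself: splitting one molecule into two trades vibration for translation and rotation; beside the entropy term stands -2.8 kcal/mol of zero-point energy and thermal enthalpy. For the 8,144 computed steps of whatever class in which one molecule becomes two, the largest with 24 non-hydrogen atoms, around a median of -15.1 kcal/mol, four in five of the corrections lie from -17.1 kcal/mol to -13.3 kcal/mol; so a step of no known class is estimated by its electronic reaction energy less 15.1 kcal/mol, with 2.0 kcal/mol as the margin. The margin is too narrow for some kinds of splitting, though, which take off about 18 kcal/mol. In this class by itself 226 steps are counted: a median correction of -14.9 kcal/mol, with four in five from -15.9 kcal/mol to -14.0 kcal/mol; the step told here stands inside that range. The reaction energy in free energy of a further step of this class is estimated by its electronic reaction energy less 14.9 kcal/mol, the margin being 1.0 kcal/mol, that range's farthest reach from its median; neither margin says how accurate a reaction energy is at this level: each measures the spread of the correction. For this step the coarser estimate is 4.8 kcal/mol, the computed value 4.6 kcal/mol: 0.2 kcal/mol away, inside the coarser rule's margin of 2.0 kcal/mol. With the class known, 19.9 kcal/mol less 14.9 kcal/mol comes to 5.0 kcal/mol, which leaves 0.4 kcal/mol to the computed 4.6 kcal/mol, inside the class's margin of 1.0 kcal/mol; here the coarser rule comes nearer.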